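How high is the barrier of the step `C#C[C:5](=C)[C:7](=[C:6]=C)[OH:8]>>[H]/[O+:8]=[C-:7]\[C:6](=C)[C:5](=C)C#C`, and how far does that number depend on the kind of calculation behind it?

The bond to make is C5-C6 and the bond to break is C7-C5. A carbon-carbon bond forms, a carbon-carbon bond breaks, a carbon-oxygen single bond becomes a double bond and a carbon-carbon double bond becomes a single bond: this step and the other members of its class, steps that start from one molecule, taken from a public data set and computed anew, share this pattern of bonds. For the class it counts which bonds change and which of them share an atom, nothing else in the molecule; no member has more than 10 non-hydrogen atoms.

Start with the reactant, an allene with a hydroxyl group on one end. C7 is that end: it carries O8, is double-bonded to C6 and is singly bonded to C5. C6 is the middle carbon of the allene, with its second double bond running to a methylene end. C5 is an alkene carbon that bears a methylene end through a double bond and an ethynyl group through a single bond. In the step, C5 and its two groups pass from C7 to the neighbouring C6. C7-O8 rises to a double bond and C7-C6 drops to a single bond. At the saddle point C5, C6 and C7 form a three-membered ring, with O8 outside it. New in the product is the C5-C6 bond, which joins two alkene carbons, each with its methylene end. C7 now bears two neighbours, O8 and C6, and is drawn with a formal negative charge, while O8, with its hydrogen, is drawn with a formal positive charge.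

Electronic energies in the gas phase, barriers from the minimum at the reactant end of the path; both levels on geometries from B3LYP-D3(BJ)/def2-SVP. Between B3LYP-D3(BJ)/def2-SVP and ωB97M-V/def2-TZVP this step's barrier moves by +0.2 kcal/mol: from 64.4 kcal/mol to 64.6 kcal/mol. The class's own record, 73 steps computed alike: a median move of -2.7 kcal/mol, eight of ten from -4.4 kcal/mol to -0.3 kcal/mol: this step lies over the upper end of that span. For a next step computed alike expect the barrier at ωB97M-V/def2-TZVP within 2.4 kcal/mol of its barrier at B3LYP-D3(BJ)/def2-SVP plus the class's median: it held in eight of ten or more of these steps. With nothing added this step's barriers at B3LYP-D3(BJ)/def2-SVP and at ωB97M-V/def2-TZVP lie 0.2 kcal/mol apart; once the median is added the distance is 2.9 kcal/mol (the sum: 61.7 kcal/mol): outside the allowance; on this step the median added makes the miss larger, not smaller. The 73 steps counted include this step.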